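`C[C:2](C)=[C:6](O)/[CH:5]=[CH:1]/N`

I start with the bonds. C2-C1 forms. That is the only new bond, and no bond is lost outright. The starting molecule is `C[C:2](C)=[C:6](O)/[CH:5]=[CH:1]/N`, an open chain. C2 carries two methyl groups and is drawn with a double bond to C6. C6 carries the hydroxyl group and is joined to C5. C5 is drawn with a double bond to C1, and C1 carries the amino group. The product is `C[C:2]1(C)[C:6](O)=[CH:5][CH:1]1N`. I trace the ring in it: C2, C6, C5, C1, and back to C2. Four atoms, so a four-membered ring closes.

Now the other three bonds. C6-C2 drops to a single bond. C6-C5 rises to a double bond. C5-C1 drops to a single bond. So the two double bonds of the chain are traded for one double bond in the middle and one new single bond between the chain ends. The methyl groups, the hydroxyl group and the amino group stay where they are.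

What do I want to know? How high is the barrier? Where on the path does the transition state lie? Do the four bonds change in one go or in separate phases? How far has C2-C1 come at each place I look?

I need conventions for that. On bond orders: the bond orders are of Wiberg's kind, in the IAO basis. On energies: barriers are counted from the minimum at the reactant end of the path; unless something else is named they are given in electronic energy, in the gas phase, at B3LYP-D3(BJ)/def2-SVP.

I walk the path from the open chain. I keep my eye on the two chain ends, C2 and C1, and on the distance between them. The calculation gives a first look: at 25% of the stretch of the path in which the bonds change the electronic energy at B3LYP-D3(BJ)/def2-SVP in the gas phase is 25.5 kcal/mol above the minimum at the reactant end of the path, with C2-C1 at 2.53 Å (bond order 0.16).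

Next I ask for the top. In the calculation, the transition state comes at 57% of the stretch of the path in which the bonds change. And judged by how far the bond changes have come, the transition state is central. The ring closure there costs a 33.7 kcal/mol barrier in electronic energy above the minimum at the reactant end of the path at B3LYP-D3(BJ)/def2-SVP in the gas phase. A second level on the same geometry gives a 34.9 kcal/mol barrier in electronic energy above the minimum at the reactant end of the path at ωB97M-V/def2-TZVP//B3LYP-D3(BJ)/def2-SVP in the gas phase.

Then the question of phases. The calculation finds that along the path the bonds change in one stage. For the new bond itself, C2-C1 reaches half of its change at 59% of the stretch of the path in which the bonds change.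

Now I move past the top, toward the ring. Again I look at C2 and C1, the pair that closes the four-membered ring. What is the distance now, and what is the energy? According to the calculation, at 76% of the stretch of the path in which the bonds change the electronic energy at B3LYP-D3(BJ)/def2-SVP in the gas phase is 29.2 kcal/mol above the minimum at the reactant end of the path, with C2-C1 at 1.95 Å (bond order 0.70).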